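Hydrogen member: `[CH:1]#[N+:7][S-:9].CS[CH:5]=[CH2:2]>>CS[C@@H:5]1[S:9][N:7]=[CH:1][CH2:2]1`

4-cyanophenyl member: `N#Cc1ccc([C:1]#[N+:7][S-:9])cc1.CS[CH:5]=[CH2:2]>>CS[C@@H:5]1[S:9][N:7]=[C:1](c2ccc(C#N)cc2)[CH2:2]1`

The two reactions shown share their class: either one, taken from left to right as drawn, is a 1,3-dipolar cycloaddition of a nitrile sulfide to an alkene.

Common to both: the alkene on the left-hand side, methyl vinyl sulfide, and the labelled atoms that change their bonds. In that alkene, C5 carries the methylthio group and is double-bonded to C2, a methylene end. The other left-hand molecule is the nitrile sulfide, an open chain of C1, N7 and S9, with a triple bond between C1 and N7, a formal plus charge on N7 and a formal minus charge on S9.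

The right-hand side of each reaction is a single molecule, a five-membered ring running C1, N7, S9, C5, C2 and back to C1. It has two new bonds: C1-C2 forms, joining the nitrile sulfide's carbon to the methylene end, and S9-C5 forms, joining sulfur to the carbon with the methylthio group. C2-C5 drops to a single bond. C1-N7 is drawn triple on the left and double on the right. The formal charges on N7 and S9 are gone.

The one changed group sits on C1, on both sides of the reaction: a hydrogen in the hydrogen member, a 4-cyanophenyl group in the 4-cyanophenyl member. C1 is itself an atom whose bonds change. The phenyl ring is attached to C1 through one ring carbon, and its cyano group stands at the para position, away from C1.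

Which member has the lower, that is the more negative, reaction energy is said only for differences above 1.0 kcal/mol; gas phase and electronic energy are common to the four reaction energies; both reaction energies are defined alike: the difference between the separate, relaxed molecules of the two sides, with the left-hand side subtracted; the four numbers rest on the structures optimised at B3LYP-D3(BJ)/def2-SVP.

At B3LYP/def2-SVP, -40.3 kcal/mol is computed as the reaction energy of the hydrogen member, -37.3 kcal/mol as that of the 4-cyanophenyl member, so that the hydrogen member lies 3.0 kcal/mol lower.

At B3LYP-D3(BJ)/def2-SVP the hydrogen member shows a reaction energy of -48.3 kcal/mol, the 4-cyanophenyl member one of -47.9 kcal/mol, 0.4 kcal/mol from each other: no lower member is named.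

Run the 4-cyanophenyl member's reaction forwards and the hydrogen member's backwards, on paper: the energy of that exchange is the 4-cyanophenyl member's reaction energy less the hydrogen member's.

Putting B3LYP-D3(BJ)/def2-SVP in place of B3LYP/def2-SVP shifts the hydrogen member's reaction energy by -8.0 kcal/mol and the 4-cyanophenyl member's by -10.6 kcal/mol; the difference between the two changes by 2.6 kcal/mol, from +3.0 kcal/mol to +0.4 kcal/mol.

Within the class (1,143 counted pairs from 638 reactions), the median shift of a reaction energy is 10.1 kcal/mol in size, the median change of a difference 0.8 kcal/mol; eight in ten differences change by 1.9 kcal/mol or less; a lower member is named at B3LYP/def2-SVP in 887 pairs; at B3LYP-D3(BJ)/def2-SVP that member stays lower in 799, gives way in 6, and the call is too close in 82; the pairs counted for the class include this pair.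

If a further pair from the class is to be judged, take the difference as it stands at B3LYP/def2-SVP and use that value at B3LYP-D3(BJ)/def2-SVP: eight pairs out of ten stay within 1.9 kcal/mol; the lower member stays the lower in 799 of 887 pairs that can be ranked; one reaction energy alone shifts by 10.1 kcal/mol in the median, at least double the 0.8 kcal/mol of a difference; the 1.9 kcal/mol reflects how the differences scatter, not how accurate either level is.

Held against that rule, this pair's difference changes by 2.6 kcal/mol, outside the rule's 1.9 kcal/mol; and a ranking is possible at B3LYP/def2-SVP (the hydrogen member lower) but not at B3LYP-D3(BJ)/def2-SVP.

How often such an estimate holds was counted on some computed cases of the class; for further cases it may hold less often.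

With the geometries unchanged, a better level, ωB97M-V/def2-TZVP, gives reaction energies of -54.5 kcal/mol for the hydrogen member and -55.5 kcal/mol for the 4-cyanophenyl member.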